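`N#C/[CH:4]=[CH:1]/[CH:9]=[CH2:8].C1CC1[CH:6]=[O:7]`

The bonds of this step change within a ring of six reacting atoms at the saddle point: C4, C1, C9 and C8 of the cyano-substituted diene `C=C/C=C/C#N`, and C6 and O7 of the aldehyde `[O:7]=[CH:6]C1CC1`, which carries a cyclopropyl group on C6. Written out with its labels, the step is `N#C/[CH:4]=[CH:1]/[CH:9]=[CH2:8].C1CC1[CH:6]=[O:7]>>N#C[C@@H:4]1[CH:1]=[CH:9][CH2:8][O:7][C@@H:6]1C1CC1`. The drawn structures show what must happen. C4-C6 forms and C8-O7 forms. C4-C1 drops to a single bond, C9-C8 drops to a single bond, and C1-C9 rises to a double bond. C6-O7 drops to a single bond. The product `N#C[C@@H:4]1[CH:1]=[CH:9][CH2:8][O:7][C@@H:6]1C1CC1` is a six-membered ring holding one oxygen atom, with the cyano group on C4 next to the cyclopropyl-bearing C6. The approach located in the calculation is the endo one.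

The saddle point and the minima on both sides were optimised at B3LYP-D3(BJ)/def2-SVP in the gas phase, and every other level discussed below is a single point on those structures. Two questions are open for a reader who meets a barrier for this step quoted at some level. How high is the barrier at the level of the geometries? How much does the number differ when these same structures are evaluated at the four other levels?

A convention comes before the energies: unless something else is named, an energy here is an electronic energy at B3LYP-D3(BJ)/def2-SVP in the gas phase, and a barrier is counted from the separated molecules. For the level of the geometries the calculation yields a barrier in electronic energy above the separated molecules at B3LYP-D3(BJ)/def2-SVP in the gas phase that comes to 23.1 kcal/mol. The accompanying energy balance is a -17.9 kcal/mol reaction energy in electronic energy between the separate, relaxed molecules of the two sides at B3LYP-D3(BJ)/def2-SVP in the gas phase.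

The same name with the other basis set comes next, with a barrier in electronic energy above the separated molecules at B3LYP-D3(BJ)/def2-TZVP//B3LYP-D3(BJ)/def2-SVP in the gas phase that comes to 26.7 kcal/mol. As a shift, set against B3LYP-D3(BJ)/def2-SVP, B3LYP-D3(BJ)/def2-TZVP//B3LYP-D3(BJ)/def2-SVP raises the barrier, counted from the separated molecules, by 3.5 kcal/mol, both in electronic energy in the gas phase. The energy balance there is a -11.9 kcal/mol reaction energy in electronic energy between the separate, relaxed molecules of the two sides at B3LYP-D3(BJ)/def2-TZVP//B3LYP-D3(BJ)/def2-SVP in the gas phase.

Two further levels share a name of their own and are taken in the same order of basis sets. On the same geometries, the values are a barrier in electronic energy above the separated molecules at PBE0-D3(BJ)/def2-SVP//B3LYP-D3(BJ)/def2-SVP in the gas phase that comes to 20.6 kcal/mol, beside a -26.7 kcal/mol reaction energy in electronic energy between the separate, relaxed molecules of the two sides at PBE0-D3(BJ)/def2-SVP//B3LYP-D3(BJ)/def2-SVP in the gas phase. Here set against B3LYP-D3(BJ)/def2-SVP, PBE0-D3(BJ)/def2-SVP//B3LYP-D3(BJ)/def2-SVP lowers the barrier, counted from the separated molecules, by 2.5 kcal/mol, both in electronic energy in the gas phase. Then set against B3LYP-D3(BJ)/def2-SVP, PBE0-D3(BJ)/def2-TZVP//B3LYP-D3(BJ)/def2-SVP moves the barrier, counted from the separated molecules, by 0.0 kcal/mol, which counts as about the same, both in electronic energy in the gas phase. The companion value is a -22.4 kcal/mol reaction energy in electronic energy between the separate, relaxed molecules of the two sides at PBE0-D3(BJ)/def2-TZVP//B3LYP-D3(BJ)/def2-SVP in the gas phase.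

One level remains, for which the computed values are a barrier in electronic energy above the separated molecules at M06-2X/6-31G(d)//B3LYP-D3(BJ)/def2-SVP in the gas phase that comes to 24.4 kcal/mol and a -25.0 kcal/mol reaction energy in electronic energy between the separate, relaxed molecules of the two sides at M06-2X/6-31G(d)//B3LYP-D3(BJ)/def2-SVP in the gas phase. For this last entry, set against B3LYP-D3(BJ)/def2-SVP, M06-2X/6-31G(d)//B3LYP-D3(BJ)/def2-SVP raises the barrier, counted from the separated molecules, by 1.3 kcal/mol, both in electronic energy in the gas phase.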